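`N[N:4](N)[CH2:3][CH2:2][CH:8]=O`

I start with what is drawn. N4 is a nitrogen with three single bonds. Two of them go to amino groups, and the third goes to the methylene carbon C3. C3 is joined to a second methylene carbon, C2. C2 is joined to C8, and C8 is the aldehyde carbon, with its oxygen and its one hydrogen. So the chain runs from N4 through C3 and C2 to C8. The reactant has no ring. The whole reaction is `N[N:4](N)[CH2:3][CH2:2][CH:8]=O>>[CH2:2]=[CH2:3].N[N:4](N)[CH:8]=O`.

Now I count the changes. On the right I see ethylene and a second molecule with the formyl group sitting on N4. So N4-C8 forms. C2-C8 breaks. C3-N4 breaks. C3-C2 rises to a double bond. The two amino groups stay on N4, and the oxygen stays on C8. The two methylene carbons leave as one molecule. The reacting atoms are N4, C3, C2 and C8, and at the transition state they form a ring of four atoms. That is all the structures give me.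

Next I turn to what a forecaster expected from the structures alone. The forecaster reasoned that the lone pair on N4 would be available for attack. It reasoned that C8 would be the natural electrophilic site. The forecaster expected N4 to add to C8 across the ring of four atoms. It reasoned that N4-C8 would change before C2-C8. The forecaster thought that C3-N4 and C2-C8 would stretch and release only once that attack was established. It concluded that the transition state would be late. It reasoned that the profile should run in two stages inside a single barrier. The forecaster argued that the ring of four atoms and the lost carbonyl conjugation should fix the size of that barrier, but it was mistaken about the conjugation: the aldehyde group sits on a saturated carbon and has none to lose.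

Now I go to the calculation and walk the path. The level is B3LYP-D3(BJ)/def2-SVP in the gas phase and the energies are given in electronic energy, unless something else is named; a barrier is counted from the minimum at the reactant end of the path. Bond orders are Wiberg bond orders in the IAO basis. At each stop I want one energy and three bonds: N4-C8, C2-C8 and C3-N4. I take the first stop.

At 25% of the stretch of the path in which the bonds change the electronic energy at B3LYP-D3(BJ)/def2-SVP in the gas phase is 16.9 kcal/mol above the minimum at the reactant end of the path, with N4-C8 at 1.94 Å (bond order 0.33), C2-C8 at 1.56 Å (0.93), C3-N4 at 1.48 Å (0.95).

Next I look for the top of the barrier. Where does the transition state lie? The transition state lies at 68% of the stretch of the path in which the bonds change. The blind forecast that the transition state would be late does not hold: judged by how far the bond changes have come, the transition state is central.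

How high is that saddle? The path carries a barrier in electronic energy above the minimum at the reactant end of the path at B3LYP-D3(BJ)/def2-SVP in the gas phase that comes to 56.4 kcal/mol. Beside it stands a barrier in electronic energy above the minimum at the reactant end of the path at ωB97M-V/def2-TZVP//B3LYP-D3(BJ)/def2-SVP in the gas phase that comes to 60.0 kcal/mol. For the height, the blind forecast of 52.0 kcal/mol for the barrier in electronic energy above the minimum at the reactant end of the path at B3LYP-D3(BJ)/def2-SVP in the gas phase lies 4.4 kcal/mol under the calculated value.

I move on to the form of the profile as a whole. The blind forecast that the path would run in two stages does not hold: the path has a single stage.

That leaves the bonds themselves. What do the two breaking bonds do relative to each other? Along the path C2-C8 and C3-N4 change together. I also want a mark for each of the three bonds on the stretch. By the calculation, N4-C8 is half changed at 50% of the stretch of the path in which the bonds change, C2-C8 is half changed at 64% of that stretch, and C3-N4 is half changed at 66% of that stretch. Turning to the sequence, the blind forecast that N4-C8 would change before C2-C8 along the path has the numbers leaning for it: they put N4-C8 ahead, though not by enough on every measure for a firm call.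

One stop remains. Past the saddle I look at the same three bonds once more, and at the energy.

At 99% of the stretch of the path in which the bonds change the electronic energy at B3LYP-D3(BJ)/def2-SVP in the gas phase is 25.0 kcal/mol above the minimum at the reactant end of the path, with N4-C8 at 1.39 Å (bond order 1.08), C2-C8 at 2.55 Å (0.02), C3-N4 at 2.38 Å (0.03).

The point at 99% of that stretch is not the path's end: its energy stands 22.2 kcal/mol above the minimum at the product end of the path.

The calculation gives a reaction energy of 2.8 kcal/mol in electronic energy between the minima at the two ends of the path at B3LYP-D3(BJ)/def2-SVP in the gas phase.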